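Which bonds have to be made, and which have to be broken, in `Fc1c(F)c(F)c([N:2]=[N+:4]=[N-:3])c(F)c1F.CCS(=O)(=O)[C:6]#[N:5]>>CCS(=O)(=O)[c:6]1[n:2](-c2c(F)c(F)c(F)c(F)c2F)[n:4][n:3][n:5]1`? As drawn, from left to right, this step is a 1,3-dipolar cycloaddition of an organic azide to a cyano group. Two bonds have to be made, N2-C6 and N3-N5, and you find none on the drawing that has to break. What are the two molecules? One is pentafluorophenyl azide, `Fc1c(F)c(F)c([N:2]=[N+:4]=[N-:3])c(F)c1F`. Follow its chain of three nitrogens: N2 carries the aromatic ring with its five fluorines, N4 in the middle has the formal positive charge, and N3 at the end of the chain has the formal negative charge. The other is ethanesulfonyl cyanide, `CCS(=O)(=O)[C:6]#[N:5]`. Here you have a cyano group, with C6 triple-bonded to N5, and C6 is attached to the sulfur of an ethylsulfonyl group, a sulfur that also carries two oxygens and an ethyl group. Which ends meet? N2 of the azide bonds to C6 of the cyano group, and N3 at the far end of the azide bonds to N5. Now what is new in the product, `CCS(=O)(=O)[c:6]1[n:2](-c2c(F)c(F)c(F)c(F)c2F)[n:4][n:3][n:5]1`? You get a five-membered ring of four nitrogens and one carbon, a tetrazole. C6 bears the ethylsulfonyl group as a ring atom, N2 bears the pentafluorophenyl ring, and N3 and N5 carry no substituent. In the reactants C6-N5 is drawn as a triple bond and N4-N3 as a double bond; in the product both are ring bonds, and the formal charges of the azide are gone. Both barriers count from the separated molecules, at B3LYP-D3(BJ)/def2-SVP, with geometries and harmonic frequencies of that level, as ideal gases at 298.15 K and 1 atm each; in this class two molecules meet at the saddle point. From electronic to Gibbs free energy a barrier adds three changes: zero-point energy, thermal enthalpy, and entropy times minus the temperature. On this step a correction of +14.3 kcal/mol links the electronic barrier, 8.6 kcal/mol, to the barrier in free energy, 22.9 kcal/mol. By itself the entropy term is +13.8 kcal/mol: two molecules that moved freely are one unit at the saddle point, and that motion is now vibration. 31 of this class's steps give a median correction of +13.6 kcal/mol; their middle four fifths span +12.8 kcal/mol to +14.3 kcal/mol; the step told here lies at the upper end of that range. The class's lesson for a further step: electronic barrier plus 13.6 kcal/mol for the barrier in free energy; a margin of 0.8 kcal/mol covered at least four in five counted steps. For this step the sum is 22.2 kcal/mol, the computed barrier 22.9 kcal/mol: a gap of 0.7 kcal/mol, inside the margin. With the geometries unchanged, a better level, ωB97M-V/def2-TZVP, gives this step an electronic barrier of 15.8 kcal/mol.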